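A: Start from the chain as drawn, `O=[CH:8][CH2:7][NH:9][NH:5][NH2:3]`. An aldehyde carbon, C8, carries the oxygen and is bonded to the methylene carbon C7. C7 is bonded to N9, N9 to N5, and N5 to the terminal amino nitrogen N3.

B: And the products?

A: `O=[CH:8][NH2:3]`, which keeps the oxygen on C8 and has N3 as its amino group, and `[H]/[N:5]=[NH+:9]/[CH2-:7]`, drawn with a positive N9 next to a negative C7. The N3-C8 bond forms. The C7-C8 bond breaks, and so does N5-N3. The reacting atoms N3, N5, N9, C7 and C8 form a ring of five atoms at the transition state.

B: What would one say from the drawing alone?

A: The forecaster reasoned that the lone pair on N3 is the best nucleophile and that C8 is the most electrophilic site. It expected the new bond to C8 to start before anything else. The forecaster thought that C8 must become tetrahedral enough before it could push out C7, so the carbon-carbon cleavage should come later. From that it expected an approach stage and then a more abrupt fragmentation stage, both through a single saddle.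

B: And the position of the saddle, and its height?

A: The forecaster judged the charged product to sit above the reactant, so the transition state should resemble the products. It argued that the cleavage of strong sigma bonds in a single saddle should make the barrier high.

B: Then walk the path. Conventions before anything else.

A: For what comes next, energies are given in electronic energy at B3LYP-D3(BJ)/def2-SVP in the gas phase, unless something else is named, and a barrier is counted from the minimum at the reactant end of the path. Also, by bond order is meant the Wiberg bond order in the IAO basis, by charge the IAO charge.

B: Where do the three bonds stand at the start of the stretch?

A: Look at the distance from N3 to C8 beside the two bonds that are still intact: at 2% of the stretch of the path in which the bonds change the electronic energy at B3LYP-D3(BJ)/def2-SVP in the gas phase is 8.3 kcal/mol above the minimum at the reactant end of the path, with N3-C8 at 2.12 Å (bond order 0.22), C7-C8 at 1.55 Å (0.95), N5-N3 at 1.41 Å (1.02).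

B: Where is the top?

A: In the calculation, the transition state comes at 48% of the stretch of the path in which the bonds change. On its character, the blind forecast that the transition state would be late does not hold: judged by how far the bond changes have come, the transition state is central.

B: Which of the three bonds has come how far there?

A: N3-C8 is further along than C7-C8 at the transition state, and at the transition state, N5-N3 is further along than C7-C8.

B: Does that sequence show along the whole path?

A: For the new bond and the carbon-carbon bond, the blind forecast that N3-C8 would change before C7-C8 along the path holds: along the path C7-C8 lags behind N3-C8. The midpoints say where: N3-C8 is half changed at 40% of the stretch of the path in which the bonds change, while C7-C8 is half changed at 70% of that stretch.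

B: And the nitrogen-nitrogen bond against the carbon-carbon bond?

A: Along the path C7-C8 lags behind N5-N3.

B: Is there a break in the path between the events?

A: The blind forecast that the path would run in two stages does not hold: along the path the bonds change in one stage.

B: What is left to look at near the product end?

A: The separation of C7 from C8 and of N5 from N3, beside the amide bond: at 97% of the stretch of the path in which the bonds change the electronic energy at B3LYP-D3(BJ)/def2-SVP in the gas phase is 10.6 kcal/mol above the minimum at the reactant end of the path, with N3-C8 at 1.36 Å (bond order 1.22), C7-C8 at 2.30 Å (0.12), N5-N3 at 2.54 Å (0.04).

B: Now the height of the saddle.

A: The path's own top corresponds to a barrier of 38.7 kcal/mol in electronic energy above the minimum at the reactant end of the path at B3LYP-D3(BJ)/def2-SVP in the gas phase. A single-point energy on the same geometries yields a barrier of 44.3 kcal/mol in electronic energy above the minimum at the reactant end of the path at ωB97M-V/def2-TZVP//B3LYP-D3(BJ)/def2-SVP in the gas phase.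

B: And the number from the drawing?

A: Against the path's own value, the blind forecast of 45.0 kcal/mol for the barrier in electronic energy above the minimum at the reactant end of the path at B3LYP-D3(BJ)/def2-SVP in the gas phase was 6.3 kcal/mol too high.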